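The groups on and next to the reacting atoms can be read off the drawing: `CC(=O)[N-:2][N+:4](C)=[CH2:6].COC[CH:3]=[CH2:9]>>COC[C@@H:3]1[CH2:6][N:4](C)[N:2](C(C)=O)[CH2:9]1`. As drawn, from left to right, this step is a 1,3-dipolar cycloaddition of an azomethine imine to an alkene.

On the left stand two molecules. The first, `[CH2:6]=[N+:4](C)[N-:2]C(C)=O`, has a chain of three atoms at its reacting end: N2, which carries the negative formal charge and an acetyl group; N4, which carries the positive formal charge and a methyl group; and C6, a methylene end joined to N4 by a double bond. The acetyl group is joined to N2 through its carbonyl carbon. The second molecule, `[CH2:9]=[CH:3]COC`, is allyl methyl ether: its double bond runs between C3 and C9, C9 is a methylene end, and C3 has one hydrogen and a methoxymethyl group. On the right stands a single molecule, `COC[C@@H:3]1[CH2:6][N:4](C)[N:2](C(C)=O)[CH2:9]1`, a five-membered ring of two bonded nitrogens and three carbons, with no formal charges. C6-C3 forms and N2-C9 forms. C6-N4 drops to a single bond, and C3-C9 drops to a single bond. In the product, C3 is drawn as a stereocentre with one defined configuration.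

The geometries come from B3LYP-D3(BJ)/def2-SVP and stay the same at both levels; the comparison is of electronic energies in the gas phase; a reaction energy is the difference between the separate, relaxed molecules of the two sides. At B3LYP/def2-SVP this step's reaction energy is -41.5 kcal/mol; at B3LYP-D3(BJ)/def2-SVP it is -49.8 kcal/mol: the reaction energy shifts by -8.3 kcal/mol. Among the 238 steps counted for this class, the shift has its median at -8.8 kcal/mol; -10.7 kcal/mol to -7.3 kcal/mol holds eight of ten; this step, one of those counted, lies inside that span. For a further step in this class, take 8.8 kcal/mol off the value at B3LYP/def2-SVP, and the result estimates that step's reaction energy at B3LYP-D3(BJ)/def2-SVP, allowing 1.9 kcal/mol (how far that span reaches from its median); the margin is on the shift between the two levels alone, not on how accurate either level is. On this step: -41.5 kcal/mol less 8.8 kcal/mol gives -50.3 kcal/mol, against -49.8 kcal/mol at B3LYP-D3(BJ)/def2-SVP; the difference, 0.5 kcal/mol, is inside the margin.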